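Let us put the step on the board: `F/[C:5](=[CH:6]\CCC[CH:3]=[CH2:8])[CH:1]=[CH2:4]>>F[C:5]1=[CH:1][CH2:4][CH2:8][C@@H:3]2CCC[C@@H:6]21`. We read the reacting atoms first. C5 carries a fluorine and is bonded to both C6 and C1. C6 carries the chain of three methylene groups that runs to C3, and C3 is double-bonded to C8, a methylene end. C4 is the other methylene end, attached to C1.

The step drawn here, read from left to right, is an intramolecular Diels-Alder reaction.

The drawing tells us what has to change. C6-C3 forms and C4-C8 forms, C5-C1 rises to a double bond, and C6-C5, C1-C4 and C3-C8 each drop to a single bond. The product carries a six-membered ring fused to a five-membered ring. At the saddle point the ring fusion is cis.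

What should such a step cost, judged from the structures alone? The forecaster expected no strong activation from a plain terminal alkene and a lone fluorine on the diene. It expected that fluorine to change the barrier only a little. The forecaster reasoned that the tether would ease the entropic cost and still impose a cost of its own. It expected the need for the less favoured s-cis form of the diene to add to the barrier. The forecaster expected the trade of two pi bonds for two sigma bonds to drive the step downhill, and it expected the new bicyclic skeleton and the lost conjugation to take part of that back.

Now we need an energy. Unless the sentence names something else, read every energy as electronic energy at ωB97M-V/def2-TZVP on geometries from B3LYP-D3(BJ)/def2-SVP in the gas phase and every barrier as measured from the reactant at its lowest located minimum. For our saddle point the calculation finds a 28.1 kcal/mol barrier above the reactant at its lowest located minimum, in electronic energy at ωB97M-V/def2-TZVP//B3LYP-D3(BJ)/def2-SVP in the gas phase. The blind forecast of 28.0 kcal/mol for the barrier in electronic energy above the reactant at its lowest located minimum at ωB97M-V/def2-TZVP//B3LYP-D3(BJ)/def2-SVP in the gas phase came out 0.1 kcal/mol too low, which counts as a hit.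

Where is the count to start? So far we have started from the reactant's lowest minimum. The path has a reactant end of its own, and that end is a second starting point. Taking it as the zero, the same saddle point gives a 24.5 kcal/mol barrier above the minimum at the reactant end of the path, in electronic energy at ωB97M-V/def2-TZVP//B3LYP-D3(BJ)/def2-SVP in the gas phase.

Now we change the level. On the geometries optimised at B3LYP-D3(BJ)/def2-SVP, the saddle point's and those of the minima on both sides, the barrier in electronic energy above the reactant at its lowest located minimum in the gas phase comes to 22.9 kcal/mol at B3LYP-D3(BJ)/def2-SVP, 20.6 kcal/mol at PBE0-D3(BJ)/def2-SVP, 26.4 kcal/mol at ωB97X-D/def2-SVP, 29.1 kcal/mol at ωB97X-D/def2-TZVP and 28.1 kcal/mol at ωB97M-V/def2-TZVP. Each of these can be set against the level that made the geometries. Going from B3LYP-D3(BJ)/def2-SVP to PBE0-D3(BJ)/def2-SVP//B3LYP-D3(BJ)/def2-SVP, in electronic energy in the gas phase, lowers the barrier, counted from the reactant at its lowest located minimum, by 2.3 kcal/mol. Next on the board, going from B3LYP-D3(BJ)/def2-SVP to ωB97X-D/def2-SVP//B3LYP-D3(BJ)/def2-SVP, in electronic energy in the gas phase, raises the barrier, counted from the reactant at its lowest located minimum, by 3.5 kcal/mol. Last on the board, going from B3LYP-D3(BJ)/def2-SVP to ωB97X-D/def2-TZVP//B3LYP-D3(BJ)/def2-SVP, in electronic energy in the gas phase, raises the barrier, counted from the reactant at its lowest located minimum, by 6.2 kcal/mol.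

Where does the step lead? The path ends with a reaction energy of -42.4 kcal/mol between the minima at the two ends of the path, in electronic energy at ωB97M-V/def2-TZVP//B3LYP-D3(BJ)/def2-SVP in the gas phase. The same two ends give a reaction energy of -39.3 kcal/mol between the minima at the two ends of the path, in electronic energy at B3LYP-D3(BJ)/def2-SVP in the gas phase. The step also has a reaction energy of -38.8 kcal/mol between the reactant and the product, each at its lowest located minimum, in electronic energy at ωB97M-V/def2-TZVP//B3LYP-D3(BJ)/def2-SVP in the gas phase. The blind forecast of -40.0 kcal/mol for the reaction energy in electronic energy between the reactant and the product, each at its lowest located minimum at ωB97M-V/def2-TZVP//B3LYP-D3(BJ)/def2-SVP in the gas phase came out 1.2 kcal/mol too low, which counts as a hit.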